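Every bond stays in place through this step, and the start and the end share one drawing: `[C@@H]12[C@H](CC=CC2)C(=O)[N:8]([N:5]=C1c1ccc(c(OC)c1)OC)[CH:4]1[CH2:1][CH2:3][CH2:7][CH2:6][CH2:2]1`. On both sides you find the same nitrogen ring, with N5 bonded to N8 and a carbonyl carbon bonded to N8, the same fused cyclohexene and the same dimethoxyphenyl group. Now follow the labels C4, C2, C6, C7, C3 and C1, the ring attached to N8 through C4. What is that ring doing? What happens here is a cyclohexane ring passing out of its chair. Everything after the forecast rests on one calculation. A neural network potential named OrbMol v2 produced both geometries and energies.

The forecaster began from the ordinary cost of taking an unfused saturated ring out of its chair, and then asked what the substituent changed. N8 looked like a flat, amide-like nitrogen carrying a bulky ring system, and the forecaster reasoned that, axial on C4, it was pressed against the axial hydrogens on the same face of the ring, with the carbonyl oxygen and N5 still crowding the ring even after the flat nitrogen turned its face aside. The starting chair was therefore judged the less favourable one. The twist-boat, the forecaster thought, offered the group on C4 a roomy, nearly equatorial place, which released most of that strain and brought the end point down relative to the bare ring. The transition state, a half-chair-like form ruled by torsional eclipsing, kept the group partly crowded, so the barrier was expected to fall by only a little. The dimethoxyphenyl and the fused cyclohexene were set aside as remote, and a weak gas-phase attraction between the cyclohexane and the carbonyl side, which favoured the axial start, led the forecaster to nudge both estimates upward.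

Now the calculation speaks. The potential approximates ωB97M-V/def2-TZVPD. Begin with the geometry. N8 on C4 is axial in the starting chair. A chair with an axial group need not be the lower of the ring's two chairs. What does the ring become? The two minima are a chair and a twist-boat. The ring's puckering amplitude is 0.55 Å in the chair, 0.58 Å at the top and 0.77 Å in the twist-boat. And the substituent? The group joined through N8-C4 turns as well. Turn next to the energies. Gas-phase electronic energy is meant, counted from the starting form. From the chair the ring makes a climb of 9.3 kcal/mol to the saddle point. The path was traced from a single starting conformer. How did the forecast fare on that climb? For the barrier the forecast was 9.7 kcal/mol, 0.4 kcal/mol too high. Where does the ring come to rest? The second minimum sits 3.6 kcal/mol above the first. From there you pay 5.7 kcal/mol for the reverse step. And the second verdict? The guess for the end minus the start, 4.3 kcal/mol, turned out 0.7 kcal/mol too high. The step stops before the opposite chair, which was left out.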